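Question: in the step `[CH:9]#[N+:5][O-:4].FC(F)(F)Oc1ccc([C:8]#[N:2])cc1>>FC(F)(F)Oc1ccc(-[c:8]2[o:4][n:5][cH:9][n:2]2)cc1`, which bonds are new on the product side, which are gone, and what is its reaction energy?

The ring of atoms in which the bonds change has five members, in the order C9, N5, O4, C8, N2, with N2 joined back to C9. As drawn, from left to right, this step is a 1,3-dipolar cycloaddition of a nitrile oxide to a cyano group.

Two molecules stand on the left. The nitrile oxide `[CH:9]#[N+:5][O-:4]` has a triple bond between C9 and N5, a positive formal charge on N5, and a negative formal charge on O4, which is singly bonded to N5. A hydrogen sits on C9. The nitrile `[N:2]#[C:8]c1ccc(OC(F)(F)F)cc1` has its cyano group, C8 triple-bonded to N2, on a benzene ring, and a trifluoromethoxy group stands para to it on that ring. One molecule stands on the right: `FC(F)(F)Oc1ccc(-[c:8]2[n:2][cH:9][n:5][o:4]2)cc1`, an oxadiazole whose ring carries the benzene ring on C8.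

Two bonds form. C9-N2 joins the carbon of the nitrile oxide to the nitrogen of the cyano group, and O4-C8 joins the oxygen of the nitrile oxide to the carbon of the cyano group. No link between two atoms is gone outright. C9-N5 and N2-C8, triple bonds on the left, are drawn as double bonds of the ring on the right. The formal charges on N5 and O4 are absent from the product as drawn.

The class is one in which two molecules become one; everything here is at B3LYP-D3(BJ)/def2-SVP in the gas phase, the geometries and harmonic frequencies too; each reaction energy is the difference between the separate, relaxed molecules of the two sides: what the product side has, less what the reactant side has. The correction of this step is +5.3 kcal/mol: its reaction energy is -57.7 kcal/mol in electronic energy and -52.4 kcal/mol with zero-point energy. Every vibration keeps some energy even at absolute zero, its zero-point energy; two molecules end as one, so free motion has turned into further vibrations, and the product side holds more zero-point energy. Whatever the class, over 22,029 computed steps in which two molecules become one, the largest with 28 non-hydrogen atoms, the correction has a median of +4.5 kcal/mol, and four in five lie between +3.4 kcal/mol and +5.6 kcal/mol; where no class is known, add 4.5 kcal/mol to the electronic reaction energy and keep a margin of 1.1 kcal/mol. That margin comes from the classes counted, most of them cycloadditions, and holds less often outside them. Among 66 counted steps of this class the median correction is +4.1 kcal/mol; +3.7 kcal/mol to +5.3 kcal/mol holds four in five; this step lies at the upper end of that range. On a further step of the class the estimate of the reaction energy with zero-point energy is its electronic reaction energy plus 4.1 kcal/mol, give or take 1.2 kcal/mol, that range's farthest reach from its median; the two margins come from how far the corrections scatter; the error of the level itself is in neither. On this step, by the count of molecules alone, -57.7 kcal/mol plus 4.5 kcal/mol gives -53.2 kcal/mol, 0.8 kcal/mol from the computed -52.4 kcal/mol: inside the count's margin of 1.1 kcal/mol. With the class known, -57.7 kcal/mol plus 4.1 kcal/mol comes to -53.6 kcal/mol, which leaves 1.2 kcal/mol to the computed -52.4 kcal/mol, inside the class's margin of 1.2 kcal/mol; on this step the rule by the count of molecules is the closer of the two.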